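In `[H]/[N:1]=[C:8](/[C:4](N)=[N:2]/N)[NH:3]C>>C[NH:3][N:2](N)[C:4](N)=[C:8]=[NH:1]`, the bond to be made is N3-N2 and the bond to be broken is N3-C8. A nitrogen-nitrogen bond forms, a carbon-nitrogen bond breaks, a carbon-carbon single bond becomes a double bond and a carbon-nitrogen double bond becomes a single bond: this pattern the step shares with the other members of its class, steps that start from one molecule, all from a public data set, all recomputed at one level. Of a structure only the changing bonds, and which of them have an atom in common, decide on membership; 9 non-hydrogen atoms is the largest member's size.

What is the starting molecule? It is an open chain with no ring, built on the single bond C4-C8. C8 has a double bond to N1, which bears one hydrogen, and a single bond to N3. N3 bears a methyl group and a hydrogen. C4 bears an amino group and has a double bond to N2, and N2 bears an amino group of its own.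

Where do the two ends of the new bond stand? N3 sits on C8 and N2 sits on C4, and the two nitrogens share no bond in the reactant.

What becomes of the bonds between them? C4-C8 rises to a double bond, and C4-N2 drops to a single bond.

What do the reacting atoms form at the saddle point? Four of the five labelled atoms form a ring there, namely N3, N2, C4 and C8, and N1 lies outside it.

What is new in the product, `C[NH:3][N:2](N)[C:4](N)=[C:8]=[NH:1]`? N2 now bears N3, its amino group and C4, each by a single bond. C8 now bears C4 and N1 alone, each by a double bond: the end of the chain is a ketenimine.

Both barriers count from the minimum at the reactant end of the path, at B3LYP-D3(BJ)/def2-SVP, with geometries and harmonic frequencies of that level, as an ideal gas at 298.15 K and 1 atm; in this class one molecule passes through the saddle point. Zero-point energy, thermal enthalpy and entropy all change on the way up; the first two changes, and minus the temperature times the third, make the electronic barrier a free energy of activation. This step's barrier goes from 96.8 kcal/mol in electronic energy to 94.8 kcal/mol in free energy: by -2.0 kcal/mol. Four in five of 56 counted steps of the class show a correction from -2.5 kcal/mol to -0.6 kcal/mol, median -1.5 kcal/mol; this step's correction lies inside that range. To estimate a further step of this class, take 1.5 kcal/mol off its electronic barrier and expect to be within 1.0 kcal/mol, as for at least four in five counted steps. Here: 96.8 kcal/mol less 1.5 kcal/mol leaves 95.3 kcal/mol, against 94.8 kcal/mol computed: 0.5 kcal/mol apart, inside the margin.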